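`FC(F)(F)[C:4]([CH:7]=[CH2:3])=[CH2:8].c1cc(C[CH:9]=[O:5])ccn1`

Six reacting atoms form the ring in which the bonds change: C3, C7, C4 and C8 of the diene `FC(F)(F)[C:4]([CH:7]=[CH2:3])=[CH2:8]`, and C9 and O5 of the aldehyde `c1cc(C[CH:9]=[O:5])ccn1`. In the diene, C4 carries the trifluoromethyl group and is bonded to C8, while C7 is bonded to C3. In the aldehyde, C9 is doubly bonded to O5 and carries a methylene group that leads to the pyridine ring.

Which end of the diene meets C9, and which meets O5? Two answers can be drawn. In the meta orientation the reaction runs as `FC(F)(F)[C:4]([CH:7]=[CH2:3])=[CH2:8].c1cc(C[CH:9]=[O:5])ccn1>>FC(F)(F)[C:4]1=[CH:7][CH2:3][O:5][C@H:9](Cc2ccncc2)[CH2:8]1`. Here C8-C9 forms and C3-O5 closes the ring. In the para orientation it runs as `FC(F)(F)[C:4]([CH:7]=[CH2:3])=[CH2:8].c1cc(C[CH:9]=[O:5])ccn1>>FC(F)(F)[C:4]1=[CH:7][CH2:3][C@@H:9](Cc2ccncc2)[O:5][CH2:8]1`. Now C3-C9 forms and C8-O5 closes the ring.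

What else must change in the drawing? The answer is shared by both orientations: C8-C4 drops to a single bond, C7-C3 drops to a single bond, C9-O5 drops to a single bond, and C4-C7 rises to a double bond. The new six-membered ring therefore keeps one carbon-carbon double bond and contains one oxygen atom. Each orientation also comes in an endo and an exo form, which gives four named paths: endo meta, exo para, exo meta and endo para. Their products differ only in the orientation: within an orientation, products drawn with opposite configurations at C9 are mirror images, and each path, endo or exo, gives both. Two questions are open: how far the new bonds have come at each transition state, and what barrier each path has.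

How far have the two new bonds come? Here the answer is told in bond orders: bond orders are Wiberg bond orders in the IAO basis, at B3LYP-D3(BJ)/def2-SVP. Take the endo meta path, with C8-C9 and C3-O5 as the bonds to watch. In the optimised structure, C8-C9 has covered 46% of the way to its product bond order at the transition state of the endo meta path, and C3-O5 has covered 38% of the way to its product bond order. On average the two forming bonds stand at 42% of their change in bond order, and this structure shows a synchronicity of 0.90 at the transition state of the endo meta path.

The exo para path has C3-C9 and C8-O5 to watch. For this pair, C3-C9 has covered 45% of the way to its product bond order at the transition state of the exo para path, and C8-O5 has covered 38% of the way to its product bond order. On average the two forming bonds stand at 41% of their change in bond order, alongside a synchronicity of 0.92 at the transition state of the exo para path.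

The exo meta path returns to the bonds C8-C9 and C3-O5. Its structure has these values: C8-C9 has covered 45% of the way to its product bond order at the transition state of the exo meta path, and C3-O5 has covered 36% of the way to its product bond order. On average the two forming bonds stand at 41% of their change in bond order, alongside a synchronicity of 0.89 at the transition state of the exo meta path.

The endo para path again makes C3-C9 and C8-O5. In the calculation, C3-C9 has covered 45% of the way to its product bond order at the transition state of the endo para path, and C8-O5 has covered 41% of the way to its product bond order. On average the two forming bonds stand at 43% of their change in bond order, alongside a synchronicity of 0.95 at the transition state of the endo para path.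

Where on the way from the reactants to the product do these four structures stand? The transition state is central in all four paths.

What barrier belongs to each path? The energies come in from here on: here the level is ωB97M-V/def2-TZVP//B3LYP-D3(BJ)/def2-SVP in the gas phase, energies are told in electronic energy and a barrier is measured from the separated molecules, save where something else is named. Taking the paths in the order above, the calculation arrives at a barrier on the endo meta path of 24.1 kcal/mol in electronic energy above the separated molecules at ωB97M-V/def2-TZVP//B3LYP-D3(BJ)/def2-SVP in the gas phase. Next comes a barrier on the exo para path of 22.7 kcal/mol in electronic energy above the separated molecules at ωB97M-V/def2-TZVP//B3LYP-D3(BJ)/def2-SVP in the gas phase. Then stands a barrier on the exo meta path of 23.6 kcal/mol in electronic energy above the separated molecules at ωB97M-V/def2-TZVP//B3LYP-D3(BJ)/def2-SVP in the gas phase. The remaining path has a barrier on the endo para path of 21.3 kcal/mol in electronic energy above the separated molecules at ωB97M-V/def2-TZVP//B3LYP-D3(BJ)/def2-SVP in the gas phase.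

Does endo or exo matter within the para orientation? The endo para path is favoured over the exo para path, of the paths computed. In numbers, going from the endo para path to the exo para path raises the barrier in electronic energy above the separated molecules at ωB97M-V/def2-TZVP//B3LYP-D3(BJ)/def2-SVP in the gas phase by 1.4 kcal/mol, from 21.3 kcal/mol to 22.7 kcal/mol.

And within the meta orientation? The barrier in electronic energy above the separated molecules at ωB97M-V/def2-TZVP//B3LYP-D3(BJ)/def2-SVP in the gas phase on the exo meta path, 23.6 kcal/mol, and that on the endo meta path, 24.1 kcal/mol, are about the same.

How do the two orientations compare in the endo form? The barrier in electronic energy above the separated molecules at ωB97M-V/def2-TZVP//B3LYP-D3(BJ)/def2-SVP in the gas phase on the endo para path, 21.3 kcal/mol, is lower than that on the endo meta path, 24.1 kcal/mol. Across all four paths, the barriers span a range of 2.8 kcal/mol between the lowest and the highest value of the barrier in electronic energy above the separated molecules at ωB97M-V/def2-TZVP//B3LYP-D3(BJ)/def2-SVP in the gas phase in the series.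

What remains is the energy of the four products against the separated reactants. The calculation places them as follows, in rising order of the reaction energy in electronic energy between the separate, relaxed molecules of the two sides at ωB97M-V/def2-TZVP//B3LYP-D3(BJ)/def2-SVP in the gas phase: the endo meta path, -32.4 kcal/mol, and the exo meta path, -32.3 kcal/mol, and the exo para path, -31.5 kcal/mol, and the endo para path, -31.4 kcal/mol, about the same. Within each orientation, the small gap between the products of the endo and exo paths can only come from the conformers computed.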